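Let us start with what the forecaster has in front of it: the two drawn molecules, the list of bonds that change, and the question. It has no geometry, no energy, no orbital from any calculation. On the board, partner A is `CC(=O)[CH:9]=[N+:6]=[N-:7]`, which bears N6, N7 and C9, and partner B is `[CH:8]#[C:4]C(C)=O`, which bears C4 and C8. Each molecule carries an acetyl group, one on C9 and one on C4. C9-C4 forms and N7-C8 forms, so a five-membered ring closes, and nothing breaks.

Now the reasoning. The forecaster thought of the step as both ends of partner A adding to the triple bond of partner B in a single event. The forecaster reasoned that the acetyl group on C9 pulls electron density out of partner A and should blunt its nucleophilic carbon. It reasoned that the acetyl group on C4 should leave partner B short of electrons as well. To the forecaster this pairing was mismatched, so the barrier was expected to sit above that of a better matched pair. The forecaster judged that the climb should stay moderate all the same, because the alkynyl ketone would still accept electrons and C9 would still be the nucleophilic end. For the geometry, the forecaster mistook C4 for the electrophilic end of the triple bond, which in an alkynyl ketone is the far carbon, C8, and argued that C9-C4 joins the nucleophilic carbon to the carbon that bears the acetyl group, so this contact should be the tighter of the two. N7-C8 was expected to be clearly longer at the saddle point. Finally, the forecaster reasoned that closing the ring should release a great deal of energy, so the transition state should come early, with both new contacts still long.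

We turn to the optimised saddle point, where the reacting atoms form a ring of five atoms. At the carbon-carbon contact the calculation finds a C9-C4 distance of 2.19 Å at the transition state. The forecast of 2.20 Å for C9-C4 is 0.01 Å longer than the calculated value and counts as a hit. The other contact comes out with an N7-C8 distance of 2.26 Å. For this nitrogen-carbon contact, the forecast of 2.50 Å for N7-C8 is 0.24 Å longer than the calculated value.

Next we need the height of the saddle point, and a convention for it: the level is ωB97M-V/def2-TZVP//B3LYP-D3(BJ)/def2-SVP in the gas phase and the energies are given in electronic energy, unless something else is named; a barrier is counted from the separated molecules. The climb comes out as a barrier of 16.0 kcal/mol in electronic energy above the separated molecules at ωB97M-V/def2-TZVP//B3LYP-D3(BJ)/def2-SVP in the gas phase. On that number, the blind forecast of 19.0 kcal/mol for the barrier in electronic energy above the separated molecules at ωB97M-V/def2-TZVP//B3LYP-D3(BJ)/def2-SVP in the gas phase lies 3.0 kcal/mol over the calculated value. On the far side the ring lies at a -50.3 kcal/mol reaction energy in electronic energy between the separate, relaxed molecules of the two sides at ωB97M-V/def2-TZVP//B3LYP-D3(BJ)/def2-SVP in the gas phase.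

What remains is where the saddle point sits along the path, and for that we look at bond orders. A word on terms: by bond order is meant the Wiberg bond order in the IAO basis, by charge the IAO charge, at B3LYP-D3(BJ)/def2-SVP. For the carbon-carbon bond, C9-C4 has made 33% of its change in bond order at the transition state, and for its partner, N7-C8 has made 26% of its change in bond order. On average the two forming bonds stand at 29% of their change in bond order. As to the position of the saddle point, the blind forecast that the transition state would be early holds: the transition state is early.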